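In `C[C:5]1=[CH:8][C:9](=O)[C@:3]1(C)C(F)F>>C/[C:5]([CH:8]=[C:9]=O)=[C:3](\C)C(F)F` the bond that has to break is C9-C3, the ring bond between the carbonyl carbon and the quaternary carbon carrying the methyl and difluoromethyl groups. No new bond forms between atoms that were unconnected. C9-C8 rises to a double bond. C5-C3 rises to a double bond as well. C8-C5 drops to a single bond. Read along the product, the chain runs from C3 through C5 and C8 to C9, and the oxygen stays on C9 throughout. The step drawn here, read from left to right, is an electrocyclic ring opening of a cyclobutenone to a vinylketene.

Anyone planning to carry this four-membered ring through a synthesis has two plain questions. How high is the barrier to opening it? And how far does that number differ when the level of theory changes? A barrier quoted anywhere is a barrier at some level, so the level comes first. The saddle point and the minima on both sides were optimised at B3LYP-D3(BJ)/def2-SVP, and each further level below is a single-point energy on those structures. What follows is electronic energy at B3LYP-D3(BJ)/def2-SVP in the gas phase wherever nothing else is named, with each barrier counted from the reactant at its lowest located minimum.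

Opening the ring costs a barrier of 26.5 kcal/mol in electronic energy above the reactant at its lowest located minimum at B3LYP-D3(BJ)/def2-SVP in the gas phase. What separates the two ends of the step? The calculation arrives at a 2.4 kcal/mol reaction energy in electronic energy between the separate, relaxed molecules of the two sides at B3LYP-D3(BJ)/def2-SVP in the gas phase.

Now swap the basis set and leave everything else in the method alone. What does the opening cost then? The answer is a barrier of 26.3 kcal/mol in electronic energy above the reactant at its lowest located minimum at B3LYP-D3(BJ)/6-31G(d)//B3LYP-D3(BJ)/def2-SVP in the gas phase. The two ends of the step come out at a 3.2 kcal/mol reaction energy in electronic energy between the separate, relaxed molecules of the two sides at B3LYP-D3(BJ)/6-31G(d)//B3LYP-D3(BJ)/def2-SVP in the gas phase. In electronic energy in the gas phase, the change from B3LYP-D3(BJ)/def2-SVP to B3LYP-D3(BJ)/6-31G(d)//B3LYP-D3(BJ)/def2-SVP moves the barrier, counted from the reactant at its lowest located minimum, by 0.2 kcal/mol, which counts as about the same.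

One level remains, with that second basis set and the dispersion term left out. Here the opening costs a barrier of 26.6 kcal/mol in electronic energy above the reactant at its lowest located minimum at B3LYP/6-31G(d)//B3LYP-D3(BJ)/def2-SVP in the gas phase. For the two ends of the step, the computed figure is a 2.8 kcal/mol reaction energy in electronic energy between the separate, relaxed molecules of the two sides at B3LYP/6-31G(d)//B3LYP-D3(BJ)/def2-SVP in the gas phase. In electronic energy in the gas phase, the change from B3LYP-D3(BJ)/def2-SVP to B3LYP/6-31G(d)//B3LYP-D3(BJ)/def2-SVP moves the barrier, counted from the reactant at its lowest located minimum, by 0.1 kcal/mol, which counts as about the same.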